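"Can you walk me through how these two molecules join into a ring?"

Gladly. Start at the reactant end of the path, with the reaction as drawn: `COC(=O)[N-:6]/[N+:1](C)=[N:8]/C.c1csc([C:9]#[CH:3])c1>>COC(=O)[N:6]1[N:1](C)[N:8](C)[CH:3]=[C:9]1c1cccs1`.

As drawn, from left to right, this step is a 1,3-dipolar cycloaddition of an azimine to an alkyne.

Read the left side atom by atom. In `C/[N:8]=[N+:1](\C)[N-:6]C(=O)OC` there is a chain of three nitrogens, N6, N1 and N8. N6 carries the ester group and a formal negative charge. N1, in the middle, carries a methyl group and a formal positive charge, and it is joined to N8 by a double bond. N8 carries the other methyl group. In `[CH:3]#[C:9]c1cccs1` the triple bond C3-C9 ends in two different carbons: C3 bears a hydrogen, and C9 bears the thiophene ring.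

Now read the right side. N8 is joined to C3, and N6 is joined to C9, so the two ends of the nitrogen chain are bridged by the two alkyne carbons. Two bonds form, N8-C3 and N6-C9. N8-N1 drops to a single bond. C3-C9 is drawn as a double bond in `COC(=O)N1C(c2cccs2)=CN(C)N1C`, and the formal charges are gone.

The product is drawn with a five-membered ring.

For the numbers that come now, the level is B3LYP-D3(BJ)/def2-SVP in the gas phase and the energies are given in electronic energy, unless something else is named; a barrier is counted from the complex of the two partners. The charges are IAO charges and the bond orders are of Wiberg's kind, in the IAO basis.

The atoms to watch on the climb are N8 with C3 and N6 with C9. 24% into the stretch of the path in which the bonds change, the electronic energy at B3LYP-D3(BJ)/def2-SVP in the gas phase stands at 14.8 kcal/mol above the complex of the two partners; N8-C3 is 2.14 Å long (bond order 0.26), N6-C9 is 2.51 Å long (0.12).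

Where does the transition state lie? The transition state comes at 34% of the stretch of the path in which the bonds change. Judged by how far the bond changes have come, the transition state is early.

The climb to it comes out as a barrier of 16.2 kcal/mol in electronic energy above the complex of the two partners at B3LYP-D3(BJ)/def2-SVP in the gas phase. Beside that figure stands a barrier of 22.5 kcal/mol in electronic energy above the complex of the two partners at ωB97M-V/def2-TZVP//B3LYP-D3(BJ)/def2-SVP in the gas phase.

Do the two new bonds change together or one after the other? Along the path N8-C3 changes before N6-C9. At the transition state, N8-C3 is further along than N6-C9. On the scale of the path, N8-C3 is half changed at 41% of the stretch of the path in which the bonds change, and N6-C9 is half changed at 69% of that stretch. The path has a single stage.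

On the descent, the pair to watch is N6 and C9, with N8 and C3 beside them. 74% into the stretch of the path in which the bonds change, the electronic energy at B3LYP-D3(BJ)/def2-SVP in the gas phase stands at 6.6 kcal/mol below the complex of the two partners; N8-C3 is 1.43 Å long (bond order 1.07), N6-C9 is 2.01 Å long (0.55). At 74% of that stretch the path is not yet at its end: the energy there lies 40.8 kcal/mol above the minimum at the product end of the path. The step has a reaction energy in electronic energy between the minima at the two ends of the path at B3LYP-D3(BJ)/def2-SVP in the gas phase that comes to -47.4 kcal/mol.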